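Let us start with what the forecaster has on the board and what it lacks. It has the two drawn structures, the list of bonds that change, and the question; it has no geometry and no energy. For names, partner A is `C/[CH:5]=[CH:3]\[CH2:6]ON`, which bears H6, C3, C5 and C6, and partner B is `[CH2:4]=[O:7]`, which bears C4 and O7. The whole step, with its labels, is `C/[CH:5]=[CH:3]\[CH2:6]ON.[O:7]=[CH2:4]>>C[CH:5]([CH2:4][OH:7])/[CH:3]=[CH:6]/ON`.

We can read the bookkeeping straight off the drawing. C5-C4 forms, joining the carbonyl carbon to the alkene carbon that bears the methyl group. O7-H6 forms, and C6-H6 breaks, so the hydrogen leaves the carbon that carries the aminooxy group and ends up on the oxygen. C5-C3 drops to a single bond, C6-C3 rises to a double bond, and C4-O7 drops to a single bond. Count the reacting atoms round: H6, C6, C3, C5, C4, O7, a ring of six.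

Now the reasoning toward the guesses. The forecaster pictured all three bond changes passing through one cyclic transition state with no intermediate. The forecaster reasoned, probably mistakenly, that the methyl group on C5 would make that alkene end the better place for the carbonyl carbon to attack; a methyl group usually makes the far carbon, here C3, the more nucleophilic end. The forecaster thought the aminooxy group on C6 would matter more, since the new double bond would put that oxygen on a vinylic carbon. It reasoned that the product should be stabilised by this, and that the transition state should inherit a share of the benefit. The forecaster judged partner B to be an unactivated yet reactive partner for this transfer. The barrier was therefore expected to come out below that of a plain alkene with the same carbonyl partner. On geometry, the forecaster expected the bond from C6 to the hydrogen to be stretched beyond its usual length, and it expected the bond to oxygen to be partly made. The transition state as a whole should lie in the middle of the path.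

Next, what the calculation gives, geometry before energy. The starting point for the hydrogen is C6-H6 measuring 1.10 Å at the reactant end of the path. At the saddle point the calculation gives C5-C4 at 2.04 Å and O7-H6 at 1.33 Å and C6-H6 at 1.31 Å at the transition state. The two new bonds finish with C5-C4 measuring 1.54 Å at the product end of the path and O7-H6 measuring 0.97 Å.

To ask how far each bond has come we need a convention: the bond orders are of Wiberg's kind, in the IAO basis and the charges are IAO charges, at B3LYP-D3(BJ)/def2-SVP. With that in hand, C5-C4 has made 48% of its change in bond order at the transition state, O7-H6 has made 42% of its change in bond order, and C6-H6 has made 47% of its change in bond order. Over the set, the three forming and breaking bonds have made 46% of their change in bond order on average. On the shape of the path, along the path the bonds change in one stage. The charges tell us where the electrons go: partner A has given up 0.23 e of charge at the transition state, and partner B has taken up 0.23 e of charge at the transition state. The travelling hydrogen carries a charge of 0.12 e on H6 at the reactant end of the path and then a charge of 0.23 e on H6 at the transition state.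

Now we are at the point where we need an energy. The convention goes on the board: what follows is electronic energy at ωB97M-V/def2-TZVP on geometries from B3LYP-D3(BJ)/def2-SVP in the gas phase wherever nothing else is named, with each barrier counted from the complex of the two partners. For the climb the calculation gives a barrier of 32.2 kcal/mol in electronic energy above the complex of the two partners at ωB97M-V/def2-TZVP//B3LYP-D3(BJ)/def2-SVP in the gas phase. Across the step it gives a reaction energy of -18.4 kcal/mol in electronic energy between the minima at the two ends of the path at ωB97M-V/def2-TZVP//B3LYP-D3(BJ)/def2-SVP in the gas phase. We can also ask what the climb is made of when the two partners are taken apart: the 30.7 kcal/mol of electronic energy to distort partner A, the 12.2 kcal/mol of electronic energy to distort partner B and the electronic interaction energy of -23.5 kcal/mol between them add up to the barrier of 19.4 kcal/mol in electronic energy above the separated molecules at B3LYP-D3(BJ)/def2-SVP in the gas phase. Between the two costs of bending, the electronic distortion energy of partner A at B3LYP-D3(BJ)/def2-SVP in the gas phase, 30.7 kcal/mol, is larger than that of partner B, 12.2 kcal/mol.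

That leaves the verdicts, item by item. On the bond to oxygen: the blind forecast of 1.30 Å for O7-H6 at the transition state came out 0.03 Å too short, which counts as a hit. On the bond to carbon that is being given up: the forecast of 1.32 Å for C6-H6 came out 0.01 Å too long, which counts as a hit. On where the saddle point lies along the path: the blind forecast that the transition state would be central holds: this is a central transition state. On the height of the climb: the blind forecast of 28.0 kcal/mol for the barrier in electronic energy above the complex of the two partners at ωB97M-V/def2-TZVP//B3LYP-D3(BJ)/def2-SVP in the gas phase came out 4.2 kcal/mol too low.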